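`COCc1cccc[n:5]1.COC(=O)[CH2:7][Cl:8]`

The bonds on our board are N5-C7 and C7-Cl8, in the step we draw as `COCc1cccc[n:5]1.COC(=O)[CH2:7][Cl:8]>>COCc1cccc[n+:5]1[CH2:7]C(=O)OC.[Cl-:8]`. N5-C7 forms and C7-Cl8 breaks. The step drawn here, read from left to right, is a Menshutkin-type alkylation of an azine at nitrogen by an alkyl halide. Let us read the two partners slowly. In `COCc1cccc[n:5]1` N5 is an uncharged ring nitrogen, and the ring bears a methoxymethyl group on the carbon next to it. In `COC(=O)[CH2:7][Cl:8]` C7 stands between Cl8 and the ester group. On the right of the arrow, N5 carries a positive formal charge in the cation `COCc1cccc[n+]1CC(=O)OC`, and the chlorine stands alone as the anion `[Cl-]`. Everything else on the board stays bonded as drawn: the ester group and the methoxymethyl group come through unchanged.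

One saddle point lies between these two sides, and we want a figure for it. How high is the barrier? From which point on the path do we count it? And what happens to the number when we change the level of theory?

Unless something else is named, an energy here is an electronic energy at ωB97M-V/def2-TZVP on geometries from B3LYP-D3(BJ)/ma-def2-SVP (with p functions on hydrogen) in a conductor-like polarizable continuum model of acetonitrile, and a barrier is counted from the separated molecules; the geometries were optimised in that medium too. On that count the step has a 17.3 kcal/mol barrier in electronic energy above the separated molecules at ωB97M-V/def2-TZVP//B3LYP-D3(BJ)/ma-def2-SVP (with p functions on hydrogen) in a conductor-like polarizable continuum model of acetonitrile.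

Now the zero. The two partners also form a complex at the reactant end of the path, and that minimum is a starting point of its own. The same saddle point, seen from there, carries a 21.5 kcal/mol barrier in electronic energy above the complex of the two partners at ωB97M-V/def2-TZVP//B3LYP-D3(BJ)/ma-def2-SVP (with p functions on hydrogen) in a conductor-like polarizable continuum model of acetonitrile. The distance between the two zeros has its own number at the level of the geometries. Counted from the complex of the two partners the barrier in electronic energy at B3LYP-D3(BJ)/ma-def2-SVP (with p functions on hydrogen) in a conductor-like polarizable continuum model of acetonitrile is 4.7 kcal/mol higher than counted from the separated molecules. Keep basis-set superposition in mind: with a double-zeta basis, partners that sit close use each other's basis functions, so the complex and the saddle point both come out a few kcal/mol too low relative to the separated molecules.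

That brings us to the level of theory. With the saddle point and the minima on both sides kept as optimised at B3LYP-D3(BJ)/ma-def2-SVP (with p functions on hydrogen), the barrier in electronic energy above the separated molecules in a conductor-like polarizable continuum model of acetonitrile comes to 9.2 kcal/mol at B3LYP-D3(BJ)/ma-def2-SVP (with p functions on hydrogen), 18.4 kcal/mol at M06-2X/def2-TZVP, 15.2 kcal/mol at PBE0-D3(BJ)/def2-TZVP, 17.7 kcal/mol at ωB97X-D/def2-TZVP and 17.3 kcal/mol at ωB97M-V/def2-TZVP.

Where does the step lead? The path ends with a -12.3 kcal/mol reaction energy in electronic energy between the minima at the two ends of the path at ωB97M-V/def2-TZVP//B3LYP-D3(BJ)/ma-def2-SVP (with p functions on hydrogen) in a conductor-like polarizable continuum model of acetonitrile. The calculation also carries a -21.0 kcal/mol reaction energy in electronic energy between the minima at the two ends of the path at B3LYP-D3(BJ)/ma-def2-SVP (with p functions on hydrogen) in a conductor-like polarizable continuum model of acetonitrile.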